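Two bonds have to be made in `[CH2:8]=[N+:9]=[N-:1].N#CC[C:4]#[CH:2]>>N#CC[C:4]1=[CH:2][CH2:8][N:9]=[N:1]1`: C8-C2 and N1-C4. None has to be broken outright. C8 is the carbon end of the diazo molecule and N1 its terminal nitrogen, with N9 between them; C2 is the alkyne carbon that carries hydrogen, and C4 is the alkyne carbon that carries the cyanomethyl group. C8-N9, drawn double on the left, drops to a single bond. C2-C4, drawn triple on the left, is drawn double on the right. The product holds a five-membered ring of C4, C2, C8, N9 and N1, and the cyano group stays outside that ring on its side chain.

The step drawn here, read from left to right, is a 1,3-dipolar cycloaddition of a diazo compound to an alkyne.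

At the saddle point the reacting atoms form a ring of five atoms. That saddle point and the minima on both sides were optimised at B3LYP-D3(BJ)/def2-SVP in the gas phase, and each other level here is a single point on those structures. How high does the saddle point stand above the separated molecules? How much energy lies between the two sides of the step? And how far do these two numbers differ from level to level on the same structures?

Energies are given in electronic energy at B3LYP-D3(BJ)/def2-SVP in the gas phase and a barrier is counted from the separated molecules, unless something else is named. For the climb to the saddle point, the calculation gives a barrier of 11.0 kcal/mol in electronic energy above the separated molecules at B3LYP-D3(BJ)/def2-SVP in the gas phase. Between the two ends of the step lies a reaction energy of -58.7 kcal/mol in electronic energy between the separate, relaxed molecules of the two sides at B3LYP-D3(BJ)/def2-SVP in the gas phase.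

Take the basis set next, with the dispersion term kept in the name of the level. The single point on the same structures yields a barrier of 9.2 kcal/mol in electronic energy above the separated molecules at B3LYP-D3(BJ)/6-31G(d)//B3LYP-D3(BJ)/def2-SVP in the gas phase. From B3LYP-D3(BJ)/def2-SVP to B3LYP-D3(BJ)/6-31G(d)//B3LYP-D3(BJ)/def2-SVP the barrier, counted from the separated molecules, falls by 1.8 kcal/mol; both barriers are in electronic energy in the gas phase. For the two ends of the step, this single point comes to a reaction energy of -63.1 kcal/mol in electronic energy between the separate, relaxed molecules of the two sides at B3LYP-D3(BJ)/6-31G(d)//B3LYP-D3(BJ)/def2-SVP in the gas phase.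

The remaining level keeps that basis set and leaves the dispersion term out of its name. Its single point returns a barrier of 13.8 kcal/mol in electronic energy above the separated molecules at B3LYP/6-31G(d)//B3LYP-D3(BJ)/def2-SVP in the gas phase. From B3LYP-D3(BJ)/def2-SVP to B3LYP/6-31G(d)//B3LYP-D3(BJ)/def2-SVP the barrier, counted from the separated molecules, rises by 2.8 kcal/mol; both barriers are in electronic energy in the gas phase. Between the two ends of the step, it comes to a reaction energy of -58.3 kcal/mol in electronic energy between the separate, relaxed molecules of the two sides at B3LYP/6-31G(d)//B3LYP-D3(BJ)/def2-SVP in the gas phase.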